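`[c:4]1([C@@H:3](N)c2ccccc2Cl)cc(c[cH:9][c:7]1-[n:8]1[c:1](nn[c:5]1[CH3:2])CN(C)C)Cl`
`c1c[c:12](ccc1F)-[c:14]1[n:11]([c:17]([CH3:15])cc1)-[c:18]1[c:13](ccc[cH:16]1)[C@@H]1C[C@@H](O)CC(=O)O1`

A triazole ring and a benzene ring, joined by the single bond N8-C7, form the core of molecule A, `[c:4]1([C@@H:3](N)c2ccccc2Cl)cc(c[cH:9][c:7]1-[n:8]1[c:1](nn[c:5]1[CH3:2])CN(C)C)Cl`. A pyrrole ring and a benzene ring, joined by the single bond N11-C18, form the core of molecule B, `c1c[c:12](ccc1F)-[c:14]1[n:11]([c:17]([CH3:15])cc1)-[c:18]1[c:13](ccc[cH:16]1)[C@@H]1C[C@@H](O)CC(=O)O1`. The step, each time, is the passage of two joined aromatic rings through one plane. In both drawings the axis runs from a ring nitrogen to a benzene carbon, and the job is to read the atoms on either side of it before thinking about any energy. Behind both geometries and energies stands OrbMol v2, a neural network potential. Of the four atoms beside the axis of molecule A, C4 bears a branched alkyl carbon, C9 bears a hydrogen, C5 bears a methyl group and C1 bears a methylene carbon. Around N11-C18 of molecule B, C13 bears a branched alkyl carbon, C16 bears a hydrogen, C17 bears a methyl group and C14 bears an aryl ring. The benzene sides read alike, and the methyl flanks do too. The remaining flank is where they part, with a methylene leading to a dimethylamino group in molecule A against a fluorophenyl ring in molecule B. The triazole also keeps a pair of bonded ring nitrogens opposite N8, where the pyrrole has a pair of ring carbons opposite N11. The molecules differ in more than the groups next to the axis. Molecule A has a chlorine on its benzene ring and an amino group plus a chlorophenyl ring on C3, while molecule B has a lactone ring carrying a hydroxyl group on C13.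

Now follow each one through the turn. At the transition state C5 of molecule A faces C9 and C1 faces C4. The twist of one ring against the other of molecule A reads 3° at the saddle point, against about 85° before the turn and about 65° after the turn. Where C5 of molecule A passes C9, H2···H9 closes to 1.86 Å at the transition state. The group joined through C4-C3 of molecule A turns as well. That group is the whole arm at C3, with its amino group and its chlorophenyl ring. Going through the plane brings C17 of molecule B past C16 and C14 past C13. The twist about N11-C18 of molecule B goes from about 80° before the turn to 13° at the saddle point and to about 70° after the turn. At the transition state, where C17 of molecule B meets C16, H15···H16 is down to 1.85 Å. The group joined through C14-C12 of molecule B turns as well. Here the group is the fluorophenyl ring.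

Next come the energies. The measure is gas-phase electronic energy, from the starting form. The turn costs a climb of 28.6 kcal/mol to the saddle point for molecule A and a 36.0 kcal/mol barrier for molecule B. A single starting conformer stands behind each barrier. The end of molecule A lies 2.6 kcal/mol above the start. The end of molecule B lies 1.2 kcal/mol above the start. From molecule A to molecule B the barrier goes up by 7.4 kcal/mol. Both sets of figures come from the same route and the same bookkeeping. The potential imitates ωB97M-V with def2-TZVPD. Keep that in mind when you set these molecules side by side. Each molecule has a single computed saddle point here, and others may exist.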